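Which bonds form and break in `C[C:9]#[N+:7][N-:8][C:3](c1ccccc1Cl)=[C:5](C)[CH3:1]>>C/[CH:9]=[N:7]/[N:8]=[C:3](/c1ccccc1Cl)[C:5](C)=[CH2:1]`, what is the molecule on each side, and what stands at the reacting atoms?

The bond H1-C9 forms and the bond H1-C1 breaks. As drawn, from left to right, this step is a [1,6] shift of hydrogen from a methyl group, cis to the dipole on the far carbon of the vinyl group, to the nitrile carbon of an N-vinyl nitrile imine, giving an azine. This shift is one of two rival steps of this nitrile imine, and this calculation does not show it to beat the other, ring closure to a 4H-pyrazole.

The reactant is a neutral molecule that carries two formal charges. Its C9 bears a methyl group and no hydrogen, and is triply bonded to N7. N7 holds the formal positive charge and is joined to N8, which holds the formal negative charge. N8 is bonded to C3. C3 bears a phenyl ring with a chlorine ortho to the point of attachment, and is double-bonded to C5. C5 bears two methyl groups, and one of them is C1, whose three hydrogens include H1. Four atoms lie between C1 and C9 along the chain: C5, C3, N8 and N7.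

The product is the azine, and it carries no formal charges. H1 passes from C1 to C9, where it stands beside the methyl group. N7-C9 is drawn as a double bond on this side. C3-N8 rises to a double bond, and C5-C3 drops to a single bond. C1-C5 rises to a double bond, with C1 left as a methylene end. The two carbon-nitrogen double bonds of the azine stand at the two ends of N7-N8.

All energies are electronic energies in the gas phase; the geometries come from B3LYP-D3(BJ)/def2-SVP and stay the same at both levels; each reaction energy is taken between the reactant and the product, each at its lowest located minimum. This step's reaction energy is -17.4 kcal/mol at B3LYP-D3(BJ)/def2-SVP and -19.2 kcal/mol at B3LYP-D3(BJ)/def2-TZVP; the shift is -1.8 kcal/mol. For this class (99 counted steps), the shift has its median at -1.4 kcal/mol; -1.9 kcal/mol to -0.7 kcal/mol holds eight of ten; this step, one of those counted, lies inside that span. For a further step in this class, the reaction energy at B3LYP-D3(BJ)/def2-TZVP is estimated as the one at B3LYP-D3(BJ)/def2-SVP less 1.4 kcal/mol, with a margin of 0.7 kcal/mol (how far that span reaches from its median); it is the shift's spread that the margin measures: how near either level comes to the true value is another matter. For this step the rule yields -17.4 kcal/mol less 1.4 kcal/mol, that is -18.8 kcal/mol; at B3LYP-D3(BJ)/def2-TZVP the calculation gives -19.2 kcal/mol; the difference, 0.4 kcal/mol, is inside the margin; taken over unchanged, the value at B3LYP-D3(BJ)/def2-SVP would lie 1.8 kcal/mol from the one at B3LYP-D3(BJ)/def2-TZVP.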